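`FC(F)[C:9](=[CH2:5])[N-:2][N+:4]#[C:6]c1ccccc1>>FC(F)[C:9]1=[N:2][N:4]=[C:6](c2ccccc2)[CH2:5]1`

`Fc1cc(F)cc([C:9](=[CH2:5])[N-:2][N+:4]#[C:6]c2ccccc2)c1>>Fc1cc(F)cc([C:9]2=[N:2][N:4]=[C:6](c3ccccc3)[CH2:5]2)c1`

One class holds both reactions shown: taken from left to right as drawn, either one is a 1,5-electrocyclisation of an N-vinyl nitrile imine.

Only the group on C9 separates the two reactions: it is a difluoromethyl group in the difluoromethyl member and a 3,5-difluorophenyl group in the 3,5-difluorophenyl member. On the left-hand side of each reaction stands an open chain: a methylene end at C5, C5 double-bonded to C9, C9 bonded to N2, N2 bonded to N4, and N4 triple-bonded to C6, which carries a phenyl ring. N2 bears a formal negative charge and N4 a formal positive charge. On the right-hand side stands a five-membered ring of three carbons and two nitrogens, with no formal charge on any atom. In both members the right-hand side has one new bond, C6-C5, which closes the ring. N2-C9, single on the left, is double on the right. C9-C5, double on the left, is single on the right. C6-N4, triple on the left, is double on the right. The changed group sits directly on C9 on both sides, and C9 is an atom whose bonds change. On the right-hand side C9 is a ring atom, and the group stands outside the ring. The difluoromethyl member joins its group to C9 through a carbon that carries both fluorine atoms. The 3,5-difluorophenyl member joins it through a ring carbon, and each of its two fluorine atoms stands on a ring carbon two bonds from that one.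

Structures are not part of the comparison: reactants and products are those of B3LYP-D3(BJ)/def2-SVP, and so are the harmonic frequencies; what is compared throughout is the reaction energy at B3LYP-D3(BJ)/def2-SVP in the gas phase; either member's reaction energy is a difference between the reactant and the product, each at its lowest located minimum: right-hand side less left-hand side; lower means more negative or less positive, and a lower member is named only where the two differ by more than 1.0 kcal/mol; free energy is meant at 298.15 K, with each molecule as an ideal gas at 1 atm.

Taken in electronic energy, the reaction energy is -38.7 kcal/mol in the difluoromethyl member's case and -41.4 kcal/mol in the 3,5-difluorophenyl member's: a difference of 2.7 kcal/mol, and the 3,5-difluorophenyl member lies lower.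

The reaction energies in free energy are -35.1 kcal/mol (the difluoromethyl member) and -37.3 kcal/mol (the 3,5-difluorophenyl member), so that the 3,5-difluorophenyl member lies 2.2 kcal/mol lower.

On paper, the 3,5-difluorophenyl member's reaction forwards and the difluoromethyl member's backwards add up to an exchange, whose energy is the 3,5-difluorophenyl member's reaction energy less the difluoromethyl member's.

Between electronic energy and free energy the shifts in reaction energy are +3.6 kcal/mol for the difluoromethyl member, +4.1 kcal/mol for the 3,5-difluorophenyl member; with its sign, the difference is -2.7 kcal/mol before and -2.2 kcal/mol after the change, 0.5 kcal/mol apart.

The count for this class covers 86 pairs built from 59 reactions: the median sizes are 3.6 kcal/mol for the shift of a reaction energy and 0.3 kcal/mol for the change of a difference; in eight pairs out of ten the change stays at 0.7 kcal/mol or less; ranking is possible in electronic energy for 54 pairs: in free energy the ranking comes out the same in 49, opposite in none, too close to call in 5; this pair was itself counted for the class.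

For a pair of the class that was not counted, carry the difference in electronic energy over unchanged; eight times out of ten the difference in free energy lies within 0.7 kcal/mol of that; in 49 of the 54 ranked pairs the lower member stays the same; for a single reaction energy the median shift is 3.6 kcal/mol: at least twice a difference's 0.3 kcal/mol; the accuracy of the harmonic treatment is not what these counts test.

For this pair the rule is off by 0.5 kcal/mol, a miss within the 0.7 kcal/mol that covers eight pairs in ten; and the 3,5-difluorophenyl member keeps the lower reaction energy from electronic energy to free energy.

How often such an estimate holds was counted on some computed cases of the class; for further cases it may hold less often.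

With the geometries unchanged, a better level, ωB97M-V/def2-TZVP, gives electronic reaction energies of -50.5 kcal/mol for the difluoromethyl member and -51.8 kcal/mol for the 3,5-difluorophenyl member. In free energy, by the same corrections as above, they become -46.9 kcal/mol for the difluoromethyl member and -47.7 kcal/mol for the 3,5-difluorophenyl member, so there the two reaction energies are too close to rank.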